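How high is the barrier of the step `C[C:9](=O)[N:6](C)N[C:8](=O)[OH:2]>>C[N:6]1N[C:8]1=O.C[C:9](=O)[OH:2]`, and what margin belongs to a further step of its class? N6-C8 and C9-O2 have to be made, and C8-O2 and N6-C9 have to be broken. In this step a carbon-nitrogen bond forms, a carbon-oxygen bond forms, a carbon-nitrogen bond breaks and a carbon-oxygen bond breaks; the steps of its class, steps that start from one molecule, taken from two public data sets and computed anew, all share this pattern of bonds between the same elements. In the steps of one class the same bonds change and the same ones share an atom; the members have at most 9 non-hydrogen atoms. The reactant is a single open-chain molecule built on a nitrogen-nitrogen bond. N6 bears a methyl group and an acetyl group, whose carbonyl carbon is C9. The neighbouring nitrogen bears one hydrogen and the carboxyl carbon C8. Besides that nitrogen, C8 bears a carbonyl oxygen and the hydroxyl oxygen O2, and this end of the molecule is a carbamic acid. Read along the chain, the atoms run C9, N6, the unlabelled nitrogen, C8, O2. At the saddle point the reacting atoms N6, C8, O2 and C9 form a ring of four atoms. The products are two molecules. One is `C[N:6]1N[C:8]1=O`, in which the new bond N6-C8 closes a ring of three atoms with the unlabelled nitrogen, and C8 now bears a carbonyl oxygen as its one substituent beyond the ring. The other is `C[C:9](=O)[OH:2]`, acetic acid, in which the new bond C9-O2 gives C9 the hydroxyl group in place of N6. In this class one molecule passes through the saddle point; its barriers here are measured from the minimum at the reactant end of the path, at B3LYP-D3(BJ)/def2-SVP, gas phase, on that level's own geometries and harmonic frequencies. No vibration is ever at rest; what all of them keep at absolute zero is the zero-point energy, and its change enters the barrier. -2.9 kcal/mol: that is the correction of this step, whose barrier is 88.9 kcal/mol in electronic energy and 86.0 kcal/mol with zero-point energy. Four in five of 104 counted steps of the class show a correction from -4.6 kcal/mol to -2.8 kcal/mol, median -4.0 kcal/mol; this step's correction lies inside that range. To estimate a further step of this class, take 4.0 kcal/mol off its electronic barrier and expect to be within 1.2 kcal/mol, as for at least four in five counted steps. The rule's answer for this step is 84.9 kcal/mol, the calculated barrier 86.0 kcal/mol; they part by 1.1 kcal/mol: inside the margin.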